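Note to self on `CCC(=O)/[C:8](C)=[S+:1]/[O-:9].CS[CH:2]=[CH2:3]>>CCC(=O)[C@@:8]1(C)[S:1][O:9][CH2:3][C@H:2]1SC`: C8-C2 and O9-C3 have to be made. C8-S1 drops to a single bond. C2-C3 drops to a single bond. No bond is drawn as breaking.

Now the partners, straight from the drawing. In `CCC(=O)/[C:8](C)=[S+:1]/[O-:9]`, C8 carries a methyl group and a propanoyl group, S1 bears the formal positive charge, and O9 bears the formal negative charge. In `CS[CH:2]=[CH2:3]`, C2 carries the methylthio group and C3 is the methylene end. So C8 bonds to the carbon with the sulfur group, and O9 bonds to the methylene end. The product `CCC(=O)[C@@:8]1(C)[S:1][O:9][CH2:3][C@H:2]1SC` has no formal charges left, and its five-membered ring runs C8, S1, O9, C3, C2.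

As drawn, from left to right, this step is a 1,3-dipolar cycloaddition of a sulfine (a thiocarbonyl oxide) to an alkene. This sulfine has two forms, and this step starts from the one with the larger group on carbon across from the oxygen; its barrier and reaction energy count from that form alone.

At the saddle point the reacting atoms form a ring of five atoms. The arrangement there is endo, with methylthio as the reference group, and s-trans at the carbonyl group on C8.

Open questions for this one saddle point. How high is it? How far does that figure move when the structures stay and the level of theory changes? What does a continuum solvent do to it? Where does the step end?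

For the energies, the level is ωB97M-V/def2-TZVP//B3LYP-D3(BJ)/def2-SVP in the gas phase, the energies are given in electronic energy and a barrier is counted from the separated molecules, unless something else is named. In the calculation, the saddle point carries a barrier that comes to 22.9 kcal/mol above the separated molecules, in electronic energy at ωB97M-V/def2-TZVP//B3LYP-D3(BJ)/def2-SVP in the gas phase.

Next, the levels. Side by side, keeping the structures of the saddle point and of the minima on both sides as B3LYP-D3(BJ)/def2-SVP gave them, the barrier in electronic energy above the separated molecules in the gas phase is 9.5 kcal/mol at B3LYP-D3(BJ)/def2-SVP, 22.8 kcal/mol at B3LYP/6-31G(d), 13.3 kcal/mol at M06-2X/6-31G(d), 9.3 kcal/mol at PBE0-D3(BJ)/def2-SVP and 22.9 kcal/mol at ωB97M-V/def2-TZVP.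

Each of these can be held against the level that made the geometries, one at a time. To begin, in electronic energy in the gas phase, the change from B3LYP-D3(BJ)/def2-SVP to B3LYP/6-31G(d)//B3LYP-D3(BJ)/def2-SVP raises the barrier, counted from the separated molecules, by 13.3 kcal/mol. Next, in electronic energy in the gas phase, the change from B3LYP-D3(BJ)/def2-SVP to M06-2X/6-31G(d)//B3LYP-D3(BJ)/def2-SVP raises the barrier, counted from the separated molecules, by 3.8 kcal/mol. And in electronic energy in the gas phase, the change from B3LYP-D3(BJ)/def2-SVP to PBE0-D3(BJ)/def2-SVP//B3LYP-D3(BJ)/def2-SVP moves the barrier, counted from the separated molecules, by 0.2 kcal/mol: the two values count as about the same.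

Surroundings come last. Each of the two solvents comes with two continuum models, which makes four entries to note down. To start, at B3LYP-D3(BJ)/def2-SVP, in electronic energy, a conductor-like polarizable continuum model of acetonitrile in place of the gas phase raises the barrier, counted from the separated molecules, by 2.3 kcal/mol. Staying with that solvent, at B3LYP-D3(BJ)/def2-SVP, in electronic energy, the SMD (solvation model based on density) continuum model of acetonitrile in place of the gas phase raises the barrier, counted from the separated molecules, by 1.9 kcal/mol. Turning to the other solvent, at B3LYP-D3(BJ)/def2-SVP, in electronic energy, a conductor-like polarizable continuum model of toluene in place of the gas phase raises the barrier, counted from the separated molecules, by 1.2 kcal/mol. And at B3LYP-D3(BJ)/def2-SVP, in electronic energy, the SMD (solvation model based on density) continuum model of toluene in place of the gas phase raises the barrier, counted from the separated molecules, by 1.5 kcal/mol.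

Where does the closed ring leave the step?

The step carries a reaction energy that comes to -26.7 kcal/mol between the minima at the two ends of the path, in electronic energy at B3LYP-D3(BJ)/def2-SVP in the gas phase.

The calculation also holds a reaction energy that comes to -23.9 kcal/mol between the minima at the two ends of the path, in electronic energy at ωB97M-V/def2-TZVP//B3LYP-D3(BJ)/def2-SVP in the gas phase.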